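The bonds to be broken and made are read from the labels of the reaction `C[C:7]1(C)[C:3](=O)[O:8][C@H:5]1c1ccc([N+](=O)[O-])cc1>>C[C:7](C)=[CH:5]c1ccc([N+](=O)[O-])cc1.O=[C:3]=[O:8]`. The step drawn here, read from left to right, is a loss of carbon dioxide from a beta-lactone ([2+2] cycloreversion to an alkene). Two bonds break: C7-C3 and C5-O8. On the product side, C7-C5 rises to a double bond and O8-C3 rises to a double bond; no two atoms that are apart in the reactant are joined in the products. The reactant is one molecule that holds a four-membered ring and a benzene ring. The members of the four-membered ring, in order, are C7, C3, O8 and C5. C3 is the carbonyl carbon of the lactone, with a doubly bonded oxygen outside the ring. O8 is the ring oxygen and links C3 to C5. C7 carries two methyl groups. C5 carries one hydrogen and the benzene ring, and it is the one stereocentre drawn in the reactant. On that benzene ring, a nitro group stands para to C5. The product side has two molecules. One is carbon dioxide, built from C3, O8 and the carbonyl oxygen, with C3 at its centre. The other is an alkene with two methyl groups at one end of its double bond, and a hydrogen and the nitro-bearing benzene ring at the other. C7 carries two identical groups, so this alkene has no cis and trans forms, and the stereocentre at C5 is gone. Each reaction energy is taken between the separate, relaxed molecules of the two sides; all energies are electronic energies in the gas phase; one set of geometries, optimised at B3LYP-D3(BJ)/def2-SVP, serves both levels. The reaction energy of this step is -11.5 kcal/mol at B3LYP-D3(BJ)/def2-SVP, -17.6 kcal/mol at B3LYP-D3(BJ)/def2-TZVP, a shift of -6.1 kcal/mol. For this class (172 counted steps), the shift has a median of -6.0 kcal/mol, eight of ten from -6.7 kcal/mol to -5.1 kcal/mol; among those counted, this step lies inside that span. Given a further step of the class, take 6.0 kcal/mol off the value at B3LYP-D3(BJ)/def2-SVP, and the result estimates that step's reaction energy at B3LYP-D3(BJ)/def2-TZVP; 0.9 kcal/mol is the margin (how far that span reaches from its median); such a margin covers the move from one level to the other and says nothing of the error left at the second. Worked on this step, -11.5 kcal/mol less 6.0 kcal/mol makes -17.5 kcal/mol, against -17.6 kcal/mol at B3LYP-D3(BJ)/def2-TZVP; the two values lie 0.1 kcal/mol apart, inside the margin.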